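`Cl[C:8]([CH:2]=[CH2:3])=[CH2:9].N#Cc1cccc([CH:4]=[O:5])c1`

Start with what the drawing can vouch for, and take nothing further on trust. A chlorine sits on C8, an inner carbon of the chain C3, C2, C8, C9, and the two ends of that chain, C3 and C9, are methylene ends with no substituent. C2 carries one hydrogen. C4 is an aldehyde carbon joined directly to a benzene ring, and that ring has a cyano group in the meta position. The step as drawn is `Cl[C:8]([CH:2]=[CH2:3])=[CH2:9].N#Cc1cccc([CH:4]=[O:5])c1>>N#Cc1cccc([C@H:4]2[CH2:3][CH:2]=[C:8](Cl)[CH2:9][O:5]2)c1`. The step drawn here, read from left to right, is a hetero-Diels-Alder reaction of a diene with a heterodienophile. Partner A is `[CH2:3]=[CH:2][C:8](=[CH2:9])Cl`, which bears C2, C3, C8 and C9, and partner B is `N#Cc1cccc([CH:4]=[O:5])c1`, which bears C4 and O5.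

What has to change? Two bonds form, C3-C4 and C9-O5, and the product holds a ring of six atoms, one of them oxygen, with the chlorine still on C8. C2-C8 gains double-bond character. C3-C2 drops to a single bond, C8-C9 drops to a single bond, and C4-O5 drops to a single bond.

Before any geometry, a question on the electrons: which pairing of frontier orbitals has the narrower gap? Here the gap from the HOMO of partner A to the LUMO of partner B at B3LYP-D3(BJ)/def2-SVP, 4.2 eV, is smaller than the gap from the HOMO of partner B to the LUMO of partner A at B3LYP-D3(BJ)/def2-SVP, 6.4 eV.

Now the transition state, where the reacting atoms form a ring of six atoms and the shape is exo. How long are the new bonds there? The optimised structure has lengths of 2.13 Å for C3-C4 and 1.94 Å for C9-O5 at the transition state. A distance alone gives no measure of bonding, so a definition is needed first: by bond order is meant the Wiberg bond order in the IAO basis, by charge the IAO charge, at B3LYP-D3(BJ)/def2-SVP. How far has each new bond come? In the calculation, C3-C4 stands at 43% of its change in bond order at the transition state, and C9-O5 stands at 44% of its change in bond order. Does one of them stand apart from the other? At the transition state, C9-O5 and C3-C4 are about equally far along. And the bonds of the old framework, what do they show at this point? The chain of partner A has a bond order of 1.40 for C2-C8 at the transition state, a bond order of 1.44 for C3-C2 and a bond order of 1.39 for C8-C9.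

Does the motion across the saddle point involve both new bonds? The structure has a single imaginary frequency of 549i cm-1. For the split of that motion, of the stretching of the two forming bonds in the imaginary mode, C3-C4 makes up 52%, and of the stretching of the two forming bonds in the imaginary mode, C9-O5 makes up 48%. Where does this point lie between the two ends, and how many stages does the path have? The transition state is central, and along the path the bonds change in one stage.

Only now does the height of the climb come up, and for that the terms must be fixed: unless something else is named, barriers are counted from the separated molecules and given in electronic energy, in the gas phase, at ωB97M-V/def2-TZVP//B3LYP-D3(BJ)/def2-SVP. The calculation gives a barrier of 27.7 kcal/mol above the separated molecules, in electronic energy at ωB97M-V/def2-TZVP//B3LYP-D3(BJ)/def2-SVP in the gas phase. And where does the step end? Its balance is a reaction energy of -26.1 kcal/mol between the separate, relaxed molecules of the two sides, in electronic energy at ωB97M-V/def2-TZVP//B3LYP-D3(BJ)/def2-SVP in the gas phase.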